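`COC[C@@H:9]1[CH:1]=[C:8](OC)[C:2]1=O`

As drawn, a methoxy group sits on C8, a methoxymethyl group on C9 and a carbonyl oxygen on C2, in the reaction `COC[C@@H:9]1[CH:1]=[C:8](OC)[C:2]1=O>>COC/[CH:9]=[CH:1]/[C:8](OC)=[C:2]=O`.

As drawn, from left to right, this step is an electrocyclic ring opening of a cyclobutenone to a vinylketene.

What does the reactant hold? It holds a four-membered ring made of carbon atoms alone: C9 is bonded to C1 and C2, and C8 is bonded to C1 and C2. C1 and C8 share the double bond of the ring. C1 carries one hydrogen, and C8 carries its methoxy group through the oxygen atom.

What stands on the other two ring atoms? C2 is the carbonyl carbon, so the carbon bearing the methoxy group stands directly next to it. C9 is the one saturated ring atom. It is a stereocentre with one hydrogen and the methoxymethyl chain, in which a methylene group links C9 to the ether oxygen and a methyl group stands on the far side of that oxygen.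

Which bonds change? C2-C9 breaks, and the ring opens there. No new pair of atoms becomes bonded. The other three changes stay between atoms that are already neighbours. C2-C8 rises to a double bond. C1-C9 rises to a double bond. C8-C1 drops to a single bond.

What is new in the product? It is an open chain with two new units. One is the ketene end, where C2 bears its oxygen and a double bond to C8, and C8 keeps the methoxy group. The other is the double bond C1-C9, drawn trans, with the methoxymethyl group on C9. The stereocentre at C9 is gone.

In this class one molecule passes through the saddle point; level, geometries and harmonic frequencies: B3LYP-D3(BJ)/def2-SVP, gas phase; both barriers count from the reactant at its lowest located minimum. Added here is the change in zero-point energy, the energy that a molecule's vibrations keep even at absolute zero. This reaction's barrier: 29.3 kcal/mol in electronic energy, 27.5 kcal/mol with zero-point energy; the correction is -1.8 kcal/mol. 606 reactions counted for the class: a median correction of -1.7 kcal/mol, four in five between -1.9 kcal/mol and -1.5 kcal/mol. A margin of 0.2 kcal/mol around the electronic barrier less 1.7 kcal/mol took in at least four in five of these reactions: keep it for a further reaction. What the median correction gives here, 27.6 kcal/mol, misses the computed 27.5 kcal/mol by 0.1 kcal/mol: inside the margin.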